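On seeing the structures, the forecaster thought of a four-centre fragmentation. The reactant is `[H]/N=[C:5](/[NH2:2])[C@H:1](C)[C:7]#C`, and the product side holds two molecules, `C[CH:1]=[C:5]=N` and `C#[C:7][NH2:2]`. Read off the drawings, C5 carries the amino nitrogen N2 and is bonded to C1, which in turn carries a methyl group and the alkyne carbon C7. Between the reactant and the products, C1-C7 breaks, C5-N2 breaks and N2-C7 forms. The reacting atoms C1, C5, N2 and C7 form a ring of four atoms at the transition state.

The forecaster reasoned that holding these four atoms in so small a ring would be costly. It reasoned that orbital overlap at the migrating nitrogen would be poor. The forecaster argued that bond energy would be given up in two sigma bonds before the new carbon-nitrogen bond and the cumulated double bonds could repay it. The methyl group on C1 was expected to give little help to the developing planar carbon. The forecaster thought that the imine nitrogen on C5 and the lone pair of N2 would assist somewhat, and it judged that none of this would offset the penalty of the four-centre array. A very high barrier was therefore expected. The forecaster held that both products would be rich in energy beside the reactant, and it concluded that the transition state should be late. For the geometry, the forecaster pictured C1-C7 as largely broken. It expected C5-N2 to be substantially stretched as well.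

Now the calculation, beginning with the geometry of the saddle point. The calculation gives lengths of 1.45 Å for N2-C7 and 2.20 Å for C1-C7 and 1.55 Å for C5-N2 at the transition state. How far each bond has changed needs a definition of bond order: charges are IAO charges and bond orders are Wiberg bond orders in the IAO basis, at B3LYP-D3(BJ)/def2-SVP on the data set's geometries. On these terms the calculation gives N2-C7 with a bond order of 0.93 at the transition state, C1-C7 with a bond order of 0.31 and C5-N2 with a bond order of 0.79. The fourth side of the ring appears as C1-C5 with a bond order of 1.24. As shares of the whole change, N2-C7 has made 78% of its change in bond order, and C1-C7 has made 70% of its change in bond order. For the remaining bond, C5-N2 has made 33% of its change in bond order. Setting the two breaking bonds side by side, the bond order of C1-C7 at the transition state, 0.31, is smaller than that of C5-N2, 0.79. Over all three, the three forming and breaking bonds have made 60% of their change in bond order on average at the transition state. The charges on the ring atoms are C1 with a charge of -0.33 e, C5 with a charge of 0.24 e and N2 with a charge of -0.22 e.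

The energies need a convention before they are quoted: the level is B3LYP-D3/TZVP in the gas phase and the energies are given in electronic energy, unless something else is named; a barrier is counted from the reactant as the data set optimised it on its own. The energies are the RGD1 data set's own, at B3LYP-D3/TZVP; the set assigned the saddle point to this reaction with a trained classifier and reports no path followed from it at a DFT level; bond orders and charges are ours, at B3LYP-D3(BJ)/def2-SVP on the data set's geometries. For the forward step the calculation gives a 91.5 kcal/mol barrier in electronic energy at B3LYP-D3/TZVP in the gas phase (above the reactant as the data set optimised it on its own). For the balance between the two sides it gives a reaction energy of 40.2 kcal/mol in electronic energy at B3LYP-D3/TZVP in the gas phase (between the molecules of the two sides, each as the data set optimised it on its own). For the way back it gives a reverse barrier of 51.3 kcal/mol in electronic energy at B3LYP-D3/TZVP in the gas phase (above the separate products, each as the data set optimised it on its own).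

The verdicts can now be taken item by item. On the height of the barrier, the blind forecast of 70.0 kcal/mol for the barrier in electronic energy at B3LYP-D3/TZVP in the gas phase (above the reactant as the data set optimised it on its own) came out 21.5 kcal/mol too low. On the position of the saddle point, the blind forecast that the transition state would be late holds: the transition state is late. On the carbon-carbon distance, the blind forecast of 2.20 Å for C1-C7 at the transition state came out exactly right, which counts as a hit. On the carbon-nitrogen distance, the forecast of 1.90 Å for C5-N2 came out 0.35 Å too long.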